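`N#C[C:5]1=[C:6](c2cccc(F)c2)[C@@H:1]2O[C@H:9]1[CH:3]=[CH:4]2`

I start with the drawn substituents. A cyano group sits on C5. A fluorine-bearing phenyl ring sits on C6. C5 and C6 are joined by a double bond. C1 and C9 are the two bridgeheads, and each carries one hydrogen. The bridging oxygen links C1 to C9. C1 is also bonded to C6 and C4. C9 is also bonded to C5 and C3. C3 and C4 each carry one hydrogen, with a double bond between them.

I write out the step in full: `N#C[C:5]1=[C:6](c2cccc(F)c2)[C@@H:1]2O[C@H:9]1[CH:3]=[CH:4]2>>N#C[C:5]#[C:6]c1cccc(F)c1.o1[cH:1][cH:4][cH:3][cH:9]1`. The step drawn here, read from left to right, is a retro-Diels-Alder loss of an alkyne from a 7-oxanorbornadiene to a furan.

I read the bonds off the two sides. C1-C6 breaks. C9-C5 breaks. Those are the two bonds to follow. C5-C6 is drawn double on the left and triple on the right. The oxygen, C1, C4, C3 and C9 form the furan on the right.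

Before any number, I take what a forecaster made of these structures. The forecaster reasoned that the cyano group on C5 would polarize the bonds more than the aryl ring on C6. The forecaster argued that in the forward sense a furan terminus would bond to C6 first. Run backwards, C1-C6 would be the stiffer bond and C9-C5 would lengthen sooner. The forecaster expected C9-C5 to change ahead of C1-C6. The forecaster pictured both bonds stretching in one continuous motion over one saddle, with no intermediate. The forecaster judged that the step would release energy. The forecaster concluded that the transition state would be central. The forecaster also guessed a value for the barrier.

Now I walk the path from the reactant end. I fix the terms before I read any height: energies are given in electronic energy at B3LYP-D3(BJ)/def2-SVP in the gas phase, unless something else is named, and a barrier is counted from the minimum at the reactant end of the path. Bond orders are Wiberg bond orders in the IAO basis.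

Where does the transition state lie? The transition state comes at 45% of the stretch of the path in which the bonds change. The bonds to look at there are C1-C6 and C9-C5. 45% into the stretch of the path in which the bonds change, the electronic energy at B3LYP-D3(BJ)/def2-SVP in the gas phase stands at 32.9 kcal/mol above the minimum at the reactant end of the path; C1-C6 is 2.06 Å long (bond order 0.44), C9-C5 is 2.27 Å long (0.31). The blind forecast that the transition state would be central does not hold: judged by how far the bond changes have come, the transition state is late.

Do C9-C5 and C1-C6 change together or one after the other? C9-C5 reaches half of its change at 34% of the stretch of the path in which the bonds change; C1-C6 reaches half of its change at 43% of that stretch. The blind forecast that C9-C5 would change before C1-C6 along the path has the numbers leaning in its favor: they put C9-C5 ahead, though not by enough on every measure for a firm call.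

The shape of the path: the forecast that the path would run in one stage holds: the path has a single stage.

Next I want the height of that saddle. I take two figures in turn. One figure is a 39.7 kcal/mol barrier in electronic energy above the minimum at the reactant end of the path at ωB97M-V/def2-TZVP//B3LYP-D3(BJ)/def2-SVP in the gas phase. The path's own profile carries a 32.9 kcal/mol barrier in electronic energy above the minimum at the reactant end of the path at B3LYP-D3(BJ)/def2-SVP in the gas phase. The blind forecast of 27.0 kcal/mol for the barrier in electronic energy above the minimum at the reactant end of the path at B3LYP-D3(BJ)/def2-SVP in the gas phase lies 5.9 kcal/mol under the calculated value.

I go on along the path. C1-C6 and C9-C5 are still my two bonds. 100% into the stretch of the path in which the bonds change, the electronic energy at B3LYP-D3(BJ)/def2-SVP in the gas phase stands at 20.4 kcal/mol above the minimum at the reactant end of the path; C1-C6 is 2.68 Å long (bond order 0.06), C9-C5 is 2.78 Å long (0.04). At 100% of that stretch the path is not yet at its end: the energy there lies 12.0 kcal/mol above the minimum at the product end of the path. The calculation gives a reaction energy of 8.4 kcal/mol in electronic energy between the minima at the two ends of the path at B3LYP-D3(BJ)/def2-SVP in the gas phase. The blind forecast that the step would release energy does not hold at this level.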